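`CO[c:7]1[cH:1][cH:6]o[cH:9]1.COCC[CH:8]=[O:4]`

The question is how high the barrier of this step stands at each of four levels of theory when one set of optimised geometries is kept throughout.

The furan ring carries a methoxy group on C7. C7 is bonded to C1 and to C9, C9 is bonded to the ring oxygen, and C6 links C1 to that same oxygen. In the aldehyde, C8 bears one hydrogen and a chain of two methylene units that ends in a methoxy group, and C8 is doubly bonded to O4. The reaction as drawn is `CO[c:7]1[cH:1][cH:6]o[cH:9]1.COCC[CH:8]=[O:4]>>COCC[C@H:8]1[C@@H:9]2O[C@@H:6]([CH:1]=[C:7]2OC)[O:4]1`.

As drawn, from left to right, this step is a hetero-Diels-Alder reaction of a diene with a heterodienophile.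

Two bonds form: C9-C8 and C6-O4. C8-O4 drops to a single bond, C9-C7 and C1-C6 drop to single bonds, and C7-C1 rises to a double bond. At the saddle point the reacting atoms form a ring of six atoms, and the shape is endo.

The saddle point and the minima on both sides were optimised at B3LYP-D3(BJ)/def2-SVP, and every other level is a single point on those geometries. What does going to B3LYP/6-31G(d) do to the barrier of this one saddle point? What does going to ωB97X-D/def2-SVP do to it? And how high is the barrier at each level?

Throughout, energies are given in electronic energy at B3LYP-D3(BJ)/def2-SVP in the gas phase and a barrier is counted from the separated molecules, unless something else is named.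

The shifts come first. From B3LYP-D3(BJ)/def2-SVP to B3LYP/6-31G(d)//B3LYP-D3(BJ)/def2-SVP the barrier, counted from the separated molecules, rises by 8.1 kcal/mol; both barriers are in electronic energy in the gas phase. Next, from B3LYP-D3(BJ)/def2-SVP to ωB97X-D/def2-SVP//B3LYP-D3(BJ)/def2-SVP the barrier, counted from the separated molecules, rises by 1.5 kcal/mol; both barriers are in electronic energy in the gas phase.

Now the barriers themselves. The optimised saddle point has a barrier that comes to 17.7 kcal/mol in electronic energy above the separated molecules at B3LYP-D3(BJ)/def2-SVP in the gas phase. A single point on that structure gives a barrier that comes to 25.8 kcal/mol in electronic energy above the separated molecules at B3LYP/6-31G(d)//B3LYP-D3(BJ)/def2-SVP in the gas phase. The next single point gives a barrier that comes to 16.7 kcal/mol in electronic energy above the separated molecules at B3LYP-D3(BJ)/6-31G(d)//B3LYP-D3(BJ)/def2-SVP in the gas phase. The last one gives a barrier that comes to 19.2 kcal/mol in electronic energy above the separated molecules at ωB97X-D/def2-SVP//B3LYP-D3(BJ)/def2-SVP in the gas phase.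

What remains is the energy between the two ends of the step, taken level by level in the same sequence. The optimised minima give a reaction energy that comes to -0.8 kcal/mol in electronic energy between the separate, relaxed molecules of the two sides at B3LYP-D3(BJ)/def2-SVP in the gas phase. Single points on those minima then give a reaction energy that comes to 6.0 kcal/mol in electronic energy between the separate, relaxed molecules of the two sides at B3LYP/6-31G(d)//B3LYP-D3(BJ)/def2-SVP in the gas phase. Next comes a reaction energy that comes to -2.9 kcal/mol in electronic energy between the separate, relaxed molecules of the two sides at B3LYP-D3(BJ)/6-31G(d)//B3LYP-D3(BJ)/def2-SVP in the gas phase. The sequence closes with a reaction energy that comes to -5.0 kcal/mol in electronic energy between the separate, relaxed molecules of the two sides at ωB97X-D/def2-SVP//B3LYP-D3(BJ)/def2-SVP in the gas phase.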